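`C=[C:5](O[CH:3]=[O:9])[CH:6]=O`

Which bonds have to be made and broken among C3, C5, C6 and O9? You read them off the reaction as drawn: `C=[C:5](O[CH:3]=[O:9])[CH:6]=O>>C=[C:5]1O[CH:3]1[O:9][CH:6]=O`. The class of this step gathers steps that start from one molecule, drawn from two public data sets and recomputed at one level, in each of which, as here, a carbon-carbon bond forms, a carbon-oxygen bond forms, a carbon-carbon bond breaks and a carbon-oxygen double bond becomes a single bond. For the class it counts which bonds change and which of them share an atom, nothing else in the molecule; no member has more than 10 non-hydrogen atoms.

Now look at your own molecule, label by label. C5-C3 forms, C6-O9 forms, C5-C6 breaks, and C3-O9 drops to a single bond. What are you starting from? You start from an open-chain molecule built around the alkene carbon C5. That carbon carries a terminal methylene through its double bond, the aldehyde carbon C6, and a bridging oxygen. The bridging oxygen leads on to C3, a formate carbon that bears one hydrogen and is double-bonded to O9. C6 bears one hydrogen and its carbonyl oxygen. How do the reacting atoms meet? At the saddle point, C3, C5, C6 and O9 make up a ring of four atoms. And what do you get at the far end? The product holds a new three-membered ring of C5, C3 and the bridging oxygen, and the methylene on C5 stands outside that ring. Through O9, C3 now carries a formate group whose carbon is C6.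

B3LYP-D3(BJ)/def2-SVP, gas phase, for energies, geometries and harmonic frequencies alike; in this class one molecule passes through the saddle point, and both barriers count from the minimum at the reactant end of the path. Zero-point energy is what a molecule's vibrations keep at absolute zero; a barrier takes in its change from starting point to saddle point. This step's barrier: 86.3 kcal/mol in electronic energy, 84.0 kcal/mol with zero-point energy; the correction is -2.3 kcal/mol. 118 steps of the class are counted: their median correction is -2.3 kcal/mol, and four of five run from -3.8 kcal/mol to -1.5 kcal/mol; this step's correction lies inside that range. With only the electronic barrier of a further step in hand: take off 2.3 kcal/mol, keep 1.5 kcal/mol as margin; at least four of five counted steps lay inside. Here: 86.3 kcal/mol less 2.3 kcal/mol leaves 84.0 kcal/mol, against 84.0 kcal/mol computed: 0.0 kcal/mol apart, inside the margin.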